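What did the forecaster make of the structures at first sight? The forecaster pictured a whole acetyl group shifting over a span of three carbon atoms. It reasoned that the double bonds of the backbone would reorganise along with that shift.

What do the drawn structures show? The reactant is `C[C:5](=O)[C:8](=O)[CH:9]=[C:2]=[NH:4]` and the product is `[H]/[N:4]=[C:2](\[C:5](C)=O)[CH:9]=[C:8]=O`. The acetyl carbon C5 is bonded to the keto carbon C8 in the reactant and to C2 in the product. C8-C5 breaks and C5-C2 forms. C9 is bonded to both C8 and C2, so the reacting atoms C5, C8, C9 and C2 make up a ring of four atoms at the saddle point. In the product C8 is the central carbon of a ketene unit, and C2 is an imine carbon that carries the acetyl group.

What height of barrier did the forecaster argue for? The forecaster reasoned that a cramped four-membered arrangement with a carbonyl carbon as the shifting atom would be costly. It thought, probably mistakenly, that the central carbon of the ketenimine would be a poor acceptor for a group arriving sideways; that carbon is in fact a ketenimine's electrophilic site and is normally attacked from the side. The forecaster argued that the empty pi orbital on the acetyl carbon could hold both partners at once, and that this would soften the cost. It expected a barrier above that of a simple rotation or addition and below that of outright homolysis.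

Where did the forecaster place the transition state? The forecaster judged the two sides to be alike in kind, and it expected a step close to thermoneutral. Given that and a symmetric-looking bridge, the forecaster concluded that the transition state should be central. It expected both changing bonds to be stretched to partly formed lengths, with the breaking bond guessed the shorter of the two.

What does the bridge look like at the saddle point? The calculation gives 2.04 Å for C5-C2 and 2.02 Å for C8-C5 at the transition state. On the two lengths side by side: C5-C2 at the transition state, 2.04 Å, and C8-C5, 2.02 Å, are about the same.

What do bond orders say about the same picture? A word on definitions comes beforehand: bond orders are Wiberg bond orders in the IAO basis and charges are IAO charges, at B3LYP-D3(BJ)/def2-SVP on the data set's geometries. The calculation gives a bond order of 0.35 for C5-C2 at the transition state and a bond order of 0.37 for C8-C5. On each bond's share of its change: C5-C2 has made 37% of its change in bond order, and C8-C5 has made 60% of its change in bond order. For the pair, the two forming and breaking bonds have made 49% of their change in bond order on average. The backbone shows a bond order of 1.36 for C8-C9 and a bond order of 1.31 for C9-C2.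

How high is the saddle point? On conventions: the level is B3LYP-D3/TZVP in the gas phase and the energies are given in electronic energy, unless something else is named; a barrier is counted from the reactant as the data set optimised it on its own. The energies are the RGD1 data set's own, at B3LYP-D3/TZVP; the set assigned the saddle point to this reaction with a trained classifier and reports no path followed from it at a DFT level; bond orders and charges are ours, at B3LYP-D3(BJ)/def2-SVP on the data set's geometries. The calculation gives a barrier of 50.0 kcal/mol in electronic energy at B3LYP-D3/TZVP in the gas phase (above the reactant as the data set optimised it on its own). Between the two sides it gives a reaction energy of -6.6 kcal/mol in electronic energy at B3LYP-D3/TZVP in the gas phase (between the molecules of the two sides, each as the data set optimised it on its own). At this level the calculation puts the step further downhill than the forecast of close to thermoneutral. For the back reaction it gives a reverse barrier of 56.6 kcal/mol in electronic energy at B3LYP-D3/TZVP in the gas phase (above the product as the data set optimised it on its own).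

What became of the guesses, one at a time? On the barrier: the blind forecast of 38.0 kcal/mol for the barrier in electronic energy at B3LYP-D3/TZVP in the gas phase (above the reactant as the data set optimised it on its own) came out 12.0 kcal/mol too low. On the position of the transition state: the blind forecast that the transition state would be central holds: the transition state is central. On the forming bond: the blind forecast of 2.05 Å for C5-C2 at the transition state came out 0.01 Å too long, which counts as a hit. On the breaking bond: the forecast of 1.90 Å for C8-C5 came out 0.12 Å too short, which counts as a hit.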